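Notes to self on one saddle point and the numbers hung on it. The step as drawn: `[CH2:9]=[NH+:7][CH2-:5].CCO[CH:2]=[C:4](C)C>>CCO[C@@H:2]1[CH2:9][NH:7][CH2:5][C:4]1(C)C`. C2 carries the ethoxy group and one hydrogen. C4 carries two methyl groups and no hydrogen. C9 and C5 are the two methylene ends on either side of N7, which bears one hydrogen and the formal positive charge, while C5 has the formal negative one. C9-C2 and C5-C4 are the two new bonds, and C9-N7 and C2-C4 each drop to a single bond. The product ring has five atoms: C2, C9, N7, C5 and C4.

The step drawn here, read from left to right, is a 1,3-dipolar cycloaddition of an azomethine ylide to an alkene.

From the structures alone, the ylide should be very reactive since it has no withdrawing groups. It would add to almost any alkene with a small barrier. The forecaster reasoned that the ethoxy group makes the double bond electron-rich and that this weakens the match with a nucleophilic ylide. It thought the two methyl groups on C4 would hamper the approach of C5. The forecaster expected a barrier higher than for an activated alkene. For the reaction energy, the forecaster reasoned that two pi bonds are traded for two strong carbon-carbon sigma bonds in a five-membered ring. It expected the quaternary C4 beside C2 to trim the gain slightly, and it still expected a large negative value.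

Now the calculation. Energies are given in electronic energy at ωB97M-V/def2-TZVP//B3LYP-D3(BJ)/def2-SVP in the gas phase and a barrier is counted from the separated molecules, unless something else is named. The transition state is the endo one, its reacting atoms forming a ring of five. The calculation finds a barrier of 4.8 kcal/mol at ωB97M-V/def2-TZVP//B3LYP-D3(BJ)/def2-SVP in the gas phase, in electronic energy, above the separated molecules for this step. The blind forecast of 13.0 kcal/mol for the barrier in electronic energy above the separated molecules at ωB97M-V/def2-TZVP//B3LYP-D3(BJ)/def2-SVP in the gas phase lies 8.2 kcal/mol over the calculated value.

How much of that number hangs on the level? With the saddle point and the minima on both sides kept as optimised at B3LYP-D3(BJ)/def2-SVP, the barrier in electronic energy above the separated molecules in the gas phase comes to 2.5 kcal/mol at B3LYP-D3(BJ)/def2-SVP, 3.0 kcal/mol at M06-2X/6-311+G(d,p), 3.7 kcal/mol at PBE0-D3(BJ)/def2-TZVP, 4.9 kcal/mol at ωB97X-D/6-311+G(d,p) and 4.8 kcal/mol at ωB97M-V/def2-TZVP. Now each shift on its own. With B3LYP-D3(BJ)/def2-SVP as the reference, M06-2X/6-311+G(d,p)//B3LYP-D3(BJ)/def2-SVP moves the barrier, counted from the separated molecules, by no more than 0.5 kcal/mol, in electronic energy in the gas phase: the two values count as about the same. Next one: with B3LYP-D3(BJ)/def2-SVP as the reference, PBE0-D3(BJ)/def2-TZVP//B3LYP-D3(BJ)/def2-SVP gives a barrier, counted from the separated molecules, that is 1.2 kcal/mol higher, in electronic energy in the gas phase. And the third: with B3LYP-D3(BJ)/def2-SVP as the reference, ωB97X-D/6-311+G(d,p)//B3LYP-D3(BJ)/def2-SVP gives a barrier, counted from the separated molecules, that is 2.4 kcal/mol higher, in electronic energy in the gas phase.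

Continuum solvent comes last, back on the geometry's own level. One solvent first: going from the gas phase to a conductor-like polarizable continuum model of acetonitrile at B3LYP-D3(BJ)/def2-SVP, in electronic energy, raises the barrier, counted from the separated molecules, by 2.7 kcal/mol. The second model of that solvent: going from the gas phase to the SMD (solvation model based on density) continuum model of acetonitrile at B3LYP-D3(BJ)/def2-SVP, in electronic energy, raises the barrier, counted from the separated molecules, by 2.6 kcal/mol. Swapping the solvent: going from the gas phase to a conductor-like polarizable continuum model of toluene at B3LYP-D3(BJ)/def2-SVP, in electronic energy, raises the barrier, counted from the separated molecules, by 1.5 kcal/mol. The second model again: going from the gas phase to the SMD (solvation model based on density) continuum model of toluene at B3LYP-D3(BJ)/def2-SVP, in electronic energy, raises the barrier, counted from the separated molecules, by 1.4 kcal/mol.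

Where does the step lead? The step has a reaction energy of -70.5 kcal/mol at ωB97M-V/def2-TZVP//B3LYP-D3(BJ)/def2-SVP in the gas phase, in electronic energy, between the separate, relaxed molecules of the two sides. The blind forecast of -52.0 kcal/mol for the reaction energy in electronic energy between the separate, relaxed molecules of the two sides at ωB97M-V/def2-TZVP//B3LYP-D3(BJ)/def2-SVP in the gas phase lies 18.5 kcal/mol over the calculated value. The step also has a reaction energy of -61.9 kcal/mol at ωB97M-V/def2-TZVP//B3LYP-D3(BJ)/def2-SVP in the gas phase, in electronic energy, between the minima at the two ends of the path. The geometry's level has a reaction energy of -51.0 kcal/mol at B3LYP-D3(BJ)/def2-SVP in the gas phase, in electronic energy, between the minima at the two ends of the path.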